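I start with the drawing. `O(c1cc(c([c:6]c1Cl)N(C(Nc1ncc(C#N)nc1)=O)C[CH:1]=[CH2:5])N1CCCC1)C[C@@H]1OCCC1>>c1(NC(N2C[C@H:1]([CH2:5])[c:6]3c2c(cc(c3Cl)OC[C@@H]2OCCC2)N2CCCC2)=O)ncc(C#N)nc1` C6 is the ring carbon with the open valence. One neighbour of C6 carries the chlorine. The other neighbour carries a urea nitrogen, and that nitrogen also bears the allyl group. In that group, C1 is the inner alkene carbon, joined through a methylene to the nitrogen, and C5 is the terminal alkene carbon. Neither alkene carbon carries any other substituent. The pyrrolidine ring stands on the aromatic carbon on the other side of the nitrogen-bearing carbon. The second urea nitrogen carries the cyano-substituted pyrazine ring.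

What happens here is a closure of a five-membered ring by an aryl radical on an allyl group.

I commit to the bond changes now. C1-C6 forms. C5-C1 turns into a single bond. No bond breaks as drawn. In the product, C5 is a methylene radical hanging from C1, and C1 is a stereocentre.

That leaves four questions. How close are C1 and C6 at the transition state? Has C5-C1 stretched there? How high does the barrier lie? Where does the step land?

I take the geometry next. The computed saddle point shows a C1-C6 distance of 2.39 Å in the transition state, beside C5-C1 measuring 1.34 Å at the transition state. For comparison I write down a C5-C1 distance of 1.32 Å at the reactant end and a C5-C1 distance of 1.49 Å at the end of the path. The new bond shows C1-C6 at 1.52 Å in the path's last minimum.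

Now I turn to the energy. The energies and structures were produced by OrbMol v2, which is a neural network potential. For the energies, values are gas-phase free energy (1 atm, 298 K, Grimme's treatment of low modes), counted from the reactant-side minimum. The calculation gives this closure a 4.1 kcal/mol barrier. I close with the landing place, and the computed step has a -34.4 kcal/mol reaction energy, from the first minimum to the last. The path was followed from one starting conformer. The potential was fitted to ωB97M-V in def2-TZVPD.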